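On seeing `C=C/[CH:8]=[N+:1](\C)[CH2-:6].C[C:2]#[C:7]c1ccco1>>C=C[C@H:8]1[N:1](C)[CH2:6][C:2](C)=[C:7]1c1ccco1`, the forecaster thought that the two carbon ends of the dipole should not react alike.

The step drawn here, read from left to right, is a 1,3-dipolar cycloaddition of an azomethine ylide to an alkyne.

Partner A is `C=C/[CH:8]=[N+:1](/[CH2-:6])C`, which bears N1, C6 and C8, and partner B is `C[C:2]#[C:7]c1ccco1`, which bears C2 and C7.

Reading the drawing before going on: N1 carries a methyl group and sits between C6 and C8. C6 is a methylene end with nothing on it, and C8 carries the vinyl group. On the alkyne, C2 carries a methyl group and C7 carries the furan ring. Two bonds form, C8-C7 and C6-C2, and C8-N1 drops to a single bond. The product holds a five-membered ring with one nitrogen in it, and a double bond remains between the two former alkyne carbons.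

Now the forecaster's line of thought. The forecaster judged C6 to be the more exposed and more nucleophilic end. It reasoned that the furan ring on C7 should push electron density into the alkyne, and mistakenly took this to leave C2 the more electrophilic carbon, though such a push would make C2 more electron-rich. The forecaster concluded that the C6-C2 contact should be the tighter one at the transition state. The vinyl group on C8 was thought to spread out the charge there and dampen its reactivity. The forecaster expected the ring on C7 to hold its neighbour off as well, with C8-C7 the longer contact.

For the height of the barrier, the forecaster reasoned that an unactivated internal alkyne with an electron-rich aryl group should be a poor partner for this dipole. It thought that conjugation with the vinyl group should slow the ylide too. The forecaster weighed the loss of charge separation as a driving force on the other side. It also counted the loss of motion in bringing the two pieces into one framework. The forecaster expected a central transition state from contacts of that kind and a triple bond only partly bent.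

Now to the calculation, beginning with the shape of the path: the path runs in one stage. The saddle point on it carries a single imaginary frequency of 277i cm-1. Of the stretching of the two forming bonds in the imaginary mode, C6-C2 makes up 90%.

Next, the geometry of that saddle point, one contact at a time. The optimised structure has a C6-C2 distance of 2.31 Å at the transition state. The forecast of 2.20 Å for C6-C2 turned out 0.11 Å too short, which counts as a hit. The second contact comes in with a C8-C7 distance of 2.76 Å. The forecast of 2.45 Å for C8-C7 turned out 0.31 Å too short. For scale, the two new bonds in the product come to a C8-C7 distance of 1.52 Å at the product end of the path and a C6-C2 distance of 1.51 Å.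

How far have the bonds come at that point? Bond orders are Wiberg bond orders in the IAO basis and charges are IAO charges, at B3LYP-D3(BJ)/def2-SVP. The computed structure has C8-C7 with a bond order of 0.11 at the transition state and C6-C2 with a bond order of 0.26. The three bonds of the old framework show C8-N1 with a bond order of 1.31, C7-C2 with a bond order of 2.46 and N1-C6 with a bond order of 1.30. C8-C7 stands at 11% of its change in bond order, and C6-C2 stands at 25% of its change in bond order. The two forming bonds have made 18% of their change in bond order on average. The blind forecast that the transition state would be central does not hold: this is an early transition state.

What about charge between the two molecules? Partner A has given up 0.16 e of charge at the transition state, and partner B has taken up 0.16 e of charge at the transition state.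

Energies come next. The level is ωB97M-V/def2-TZVP//B3LYP-D3(BJ)/def2-SVP in the gas phase, the energies are given in free energy (harmonic, 1 M) and a barrier is counted from the complex of the two partners, unless something else is named. Starting with the frontier orbitals, the gap from the HOMO of partner A to the LUMO of partner B at B3LYP-D3(BJ)/def2-SVP, 3.6 eV, is smaller than the gap from the HOMO of partner B to the LUMO of partner A at B3LYP-D3(BJ)/def2-SVP, 5.0 eV.

What does it cost to bend the two molecules into shape? The electronic distortion energy of partner B at B3LYP-D3(BJ)/def2-SVP in the gas phase, 6.9 kcal/mol, is larger than that of partner A, 4.8 kcal/mol. On the other side of the ledger stands an electronic interaction energy of -14.4 kcal/mol between the two distorted partners at the transition state at B3LYP-D3(BJ)/def2-SVP in the gas phase.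

The step as a whole comes with a reaction energy that comes to -68.8 kcal/mol between the minima at the two ends of the path, in free energy (harmonic, 1 M) at ωB97M-V/def2-TZVP//B3LYP-D3(BJ)/def2-SVP in the gas phase.

That leaves the climb itself. With the saddle point and the minima on both sides kept as optimised at B3LYP-D3(BJ)/def2-SVP, the barrier in free energy (harmonic, 1 M) above the complex of the two partners in the gas phase comes to 8.5 kcal/mol at B3LYP-D3(BJ)/def2-SVP, 9.8 kcal/mol at M06-2X/6-311+G(d,p), 10.8 kcal/mol at ωB97X-D/6-311+G(d,p), 10.3 kcal/mol at ωB97X-D/def2-SVP and 10.2 kcal/mol at ωB97M-V/def2-TZVP. The blind forecast of 22.0 kcal/mol for the barrier in free energy (harmonic, 1 M) above the complex of the two partners at ωB97M-V/def2-TZVP//B3LYP-D3(BJ)/def2-SVP in the gas phase turned out 11.8 kcal/mol too high.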